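The methoxy member: `[CH2:3]=[N+:5]=[N-:9].CO/[CH:2]=[CH:7]/C>>CO[C@@H:2]1[N:9]=[N:5][CH2:3][C@H:7]1C`. The methyl member: `[CH2:3]=[N+:5]=[N-:9].C/[CH:7]=[CH:2]/C>>C[C@H:7]1[CH2:3][N:5]=[N:9][C@@H:2]1C`. The pair shown is made of two reactions of a single class: from left to right as drawn, a 1,3-dipolar cycloaddition of a diazo compound to an alkene each time.

In the methoxy member and the methyl member alike, the left-hand side holds diazomethane and an alkene with a methyl group on C7. Diazomethane is the chain C3, N5, N9, with a positive formal charge on N5 and a negative one on N9; the alkene has its double bond between C7 and C2. The right-hand side of each holds one molecule, a ring of five atoms, C2, N9, N5, C3 and C7, with no formal charges. Two new bonds stand there: C3-C7 forms and N9-C2 forms. C3-N5 drops to a single bond, and C7-C2 drops to a single bond. One group is changed, and it sits on C2, an atom whose bonds change: the methoxy member has a methoxy group there, the methyl member a methyl group. On the left-hand side C2 is an alkene carbon; on the right-hand side it is the ring carbon bonded to N9.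

Gas phase and electronic energy are common to the four reaction energies; one definition serves both members: right-hand side less left-hand side, taken between the separate, relaxed molecules of the two sides; reactants and products keep the structures optimised at B3LYP-D3(BJ)/def2-SVP, at whichever level their energy is computed; a difference of 1.0 kcal/mol or less is too close to call; above that, the lower reaction energy is the more negative or less positive one. The reaction energies at M06-2X/def2-TZVP are -33.8 kcal/mol (the methoxy member) and -35.4 kcal/mol (the methyl member); the two differ by 1.6 kcal/mol, with the methyl member the lower. The methoxy member's reaction energy at ωB97M-V/def2-TZVP amounts to -37.8 kcal/mol, the methyl member's to -38.8 kcal/mol: a difference of 1.0 kcal/mol, too close to call. The difference, the methyl member's reaction energy less the methoxy member's, is itself a reaction energy: that of a formal exchange, the methyl member's reaction run forwards and the methoxy member's run backwards. As the level changes, the methoxy member's reaction energy shifts by -4.0 kcal/mol, the methyl member's by -3.4 kcal/mol; with its sign, the difference is -1.6 kcal/mol before and -1.0 kcal/mol after the change, 0.6 kcal/mol apart. In this class, where 132 pairs of 150 reactions are counted, signs aside, the median is 3.7 kcal/mol for a reaction energy's shift and 0.2 kcal/mol for a difference's change, and 0.4 kcal/mol bounds the change in eight pairs out of ten; ranking is possible at M06-2X/def2-TZVP for 85 pairs: at ωB97M-V/def2-TZVP the ranking comes out the same in 80, opposite in none, too close to call in 5; this pair is part of that count. In the case of one more pair from this class, take the difference at ωB97M-V/def2-TZVP to be its value at M06-2X/def2-TZVP: within 0.4 kcal/mol of that value eight times out of ten; the lower member stays the lower in 80 of 85 pairs that can be ranked; the 0.2 kcal/mol of a difference compares with 3.7 kcal/mol for a reaction energy on its own: at least double; the counts compare one setting with the other and give no verdict on either level. For this pair the rule is off by 0.6 kcal/mol, a miss outside the 0.4 kcal/mol that covers eight pairs in ten; the methyl member lies lower at M06-2X/def2-TZVP, while at ωB97M-V/def2-TZVP no lower member can be named.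

How often such an estimate holds was counted on some computed cases of the class; for further cases it may hold less often.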